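`C=C[C:5]#[N+:8][O-:7].COC(=O)[C:2]1=[CH:9]CCC1=O`

Let us put the four partners on the board and look at what sits on the reacting atoms. Every one is a cyclopentenone, a five-membered ring with a ketone, and the ring alkene runs from C2, right beside the ketone carbon, to C9, which carries a hydrogen. The group that varies stands directly on C2. We have the methoxycarbonyl member with `COC(=O)[C:2]1=[CH:9]CCC1=O`, the methyl member with `CC1=CCCC1=O`, the methoxy member with `COC1=CCCC1=O` and the bromo member with `O=C1CCC=C1Br`. The other partner is the same throughout, `C=C[C:5]#[N+:8][O-:7]`: a nitrile oxide whose carbon C5 bears a vinyl group, with N8 and then O7 beyond it.

Both ends of that dipole reach for the ring alkene. C5-C2 forms, O7-C9 forms, C2-C9 drops to a single bond, and C5-N8 drops from a triple to a double bond. For the methoxycarbonyl member we write the whole change as `C=C[C:5]#[N+:8][O-:7].COC(=O)[C:2]1=[CH:9]CCC1=O>>C=C[C:5]1=[N:8][O:7][C@@H:9]2CCC(=O)[C@:2]12C(=O)OC`. In all four members the reacting atoms C5, N8, O7, C9 and C2 make a ring of five atoms at the transition state. In the product C2 is a quaternary carbon, bonded to the group, C5, C9 and the ketone carbon. So the variation sits on a reacting atom itself, one bond from C9. Sorting by the atom that touches C2, the methoxycarbonyl and methyl groups attach through carbon, the methoxy group attaches through oxygen, and the bromo member has a halogen there.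

What should these groups do to the climb? The forecaster reasoned that a more electron-poor ring alkene would give a lower barrier. It also thought that a group could resist being pushed into the quaternary position. The forecaster expected that the methoxycarbonyl member would have the lowest barrier because the ester group would withdraw the most density. It reasoned that bromine would keep the alkene electrophilic and would put the bromo member second. It thought that the methyl member would come third, with only a weak donor on the forming quaternary centre. It judged that the methoxy group would be the strongest donor and would give the methoxy member the highest barrier.

Now we need the ground rules for the energies: unless something else is named, an energy here is an electronic energy at ωB97M-V/def2-TZVP on geometries from B3LYP-D3(BJ)/def2-SVP in the gas phase, and a barrier is counted from the separated molecules. On to the barriers. The blind forecast that the barriers would rise in the order the methoxycarbonyl member, the bromo member, the methyl member and the methoxy member holds as far as the calculation tells them apart: in rising order of the barrier in electronic energy above the separated molecules at ωB97M-V/def2-TZVP//B3LYP-D3(BJ)/def2-SVP in the gas phase: the methoxycarbonyl member, 7.9 kcal/mol; the bromo member, 11.3 kcal/mol, and the methyl member, 12.3 kcal/mol, about the same; the methoxy member, 14.7 kcal/mol. Those four values span a range of 6.8 kcal/mol between the lowest and the highest value of the barrier in electronic energy above the separated molecules at ωB97M-V/def2-TZVP//B3LYP-D3(BJ)/def2-SVP in the gas phase in the series.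

Which other quantity moves from member to member? We start with the energy of the whole reaction. In rising order of the reaction energy in electronic energy between the separate, relaxed molecules of the two sides at ωB97M-V/def2-TZVP//B3LYP-D3(BJ)/def2-SVP in the gas phase: the methoxycarbonyl member, -46.1 kcal/mol, and the bromo member, -45.6 kcal/mol, and the methyl member, -45.2 kcal/mol, about the same; the methoxy member, -43.1 kcal/mol.

For the transition states we need one convention: the charges are IAO charges and the bond orders are of Wiberg's kind, in the IAO basis, at B3LYP-D3(BJ)/def2-SVP. Placing the saddle points along the path, the transition state is early in all four members. The optimised structures have C5-C2 at 2.24 Å and O7-C9 at 2.10 Å at the transition state of the methoxycarbonyl member, beside C5-C2 at 2.20 Å and O7-C9 at 2.15 Å at the transition state of the bromo member. The other two structures have C5-C2 at 2.21 Å and O7-C9 at 2.20 Å at the transition state of the methyl member and C5-C2 at 2.16 Å and O7-C9 at 2.17 Å at the transition state of the methoxy member. O7-C9 and C5-C2 are about equally far along at the transition state of the bromo member.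

Now the charges, beginning on the dipole at C5. There we find 0.08 e on C5 at the transition state of the methoxycarbonyl member and 0.07 e on C5 at the transition state of the bromo member. The remaining two structures carry 0.05 e on C5 at the transition state of the methyl member and 0.04 e on C5 at the transition state of the methoxy member.

On the ring alkene we begin at C2, the carbon that bears the group. In rising order of the charge on C2 at the transition state: the bromo member, -0.16 e, and the methoxycarbonyl member, -0.16 e, about the same; the methyl member, -0.07 e; the methoxy member, 0.12 e. Does the barrier go with the charge on C2 at the transition state?

Among the four members, in every pair that differs in both, the lower barrier in electronic energy above the separated molecules at ωB97M-V/def2-TZVP//B3LYP-D3(BJ)/def2-SVP in the gas phase goes with the more negative charge on C2 at the transition state; in one further pair the barrier differs though that charge does not.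

We turn to C9, the other carbon of the ring alkene. In rising order of the charge on C9 at the transition state: the methoxy member, -0.11 e; the methyl member, -0.06 e, and the bromo member, -0.05 e, about the same; the methoxycarbonyl member, -0.02 e. And does the barrier go with the charge on C9 at the transition state?

Among the four members, in every pair that differs in both, the lower barrier in electronic energy above the separated molecules at ωB97M-V/def2-TZVP//B3LYP-D3(BJ)/def2-SVP in the gas phase goes with the less negative charge on C9 at the transition state.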